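The alkene `CCC(=O)/[CH:3]=[CH:1]\C` bears a propanoyl group on C3 and a methyl group on C1, the two groups drawn cis to each other, and each of these carbons also carries one hydrogen. The other reactant, `[CH2:8]=[S+:4][O-:5]`, is a chain of three atoms: the methylene carbon C8 is doubly bonded to S4, which has a positive formal charge, and S4 is singly bonded to O5, which has a negative formal charge. The step as drawn is `[CH2:8]=[S+:4][O-:5].CCC(=O)/[CH:3]=[CH:1]\C>>CCC(=O)[C@@H:3]1[O:5][S:4][CH2:8][C@@H:1]1C`. The step drawn here, read from left to right, is a 1,3-dipolar cycloaddition of a sulfine (a thiocarbonyl oxide) to an alkene. The right side holds one molecule, `CCC(=O)[C@@H:3]1[O:5][S:4][CH2:8][C@@H:1]1C`, with a five-membered ring of one oxygen, one sulfur and three carbons. Two bonds are new: C8-C1 forms between the methylene carbon and the carbon bearing the methyl group, and O5-C3 forms between the oxygen and the carbon bearing the propanoyl group. C8-S4 drops to a single bond, and C1-C3 drops to a single bond. The formal charges on S4 and O5 are absent from the product, where C1 and C3 are drawn as stereocentres. Each reaction energy is taken between the separate, relaxed molecules of the two sides; all energies are electronic energies in the gas phase; the geometries come from B3LYP-D3(BJ)/def2-SVP and stay the same at both levels. At B3LYP-D3(BJ)/def2-SVP this step's reaction energy is -43.3 kcal/mol; at B3LYP-D3(BJ)/def2-TZVP it is -26.3 kcal/mol, a shift of +17.0 kcal/mol. Within the class, over 512 counted steps, the median shift is +18.3 kcal/mol, with eight of ten between +17.3 kcal/mol and +19.8 kcal/mol; this step, one of those counted, lies under that span. On a further step of the class, the reaction energy at B3LYP-D3(BJ)/def2-TZVP is estimated as the one at B3LYP-D3(BJ)/def2-SVP plus 18.3 kcal/mol, give or take 1.5 kcal/mol, that span's farthest reach from its median; the margin is on the shift between the two levels alone, not on how accurate either level is. Worked on this step, -43.3 kcal/mol plus 18.3 kcal/mol makes -25.0 kcal/mol, against -26.3 kcal/mol at B3LYP-D3(BJ)/def2-TZVP, 1.3 kcal/mol away, inside the margin; a step beyond the span's end nearer the median can still lie inside the margin, which is the span's longer side.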